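How far does the barrier of a step like this one move between two kinds of calculation, and what should I allow for on a next step of its kind?

Start with what the drawing `CC(O)(C[CH:4](C)O)[C:8](=O)[OH:7]>>CC1(O)C[C:4](C)(O)[C:8]1=O.[OH2:7]` puts on the reacting atoms: C4 carries a methyl group, a hydroxyl group, a methylene group and the hydrogen H4, its one hydrogen, while C8 is the carbon of a carboxylic acid, with a carbonyl oxygen and the hydroxyl oxygen O7. A carbon-carbon bond forms, a hydrogen-oxygen bond forms, a carbon-hydrogen bond breaks and a carbon-oxygen bond breaks: this pattern the step shares with the other members of its class, steps that start from one molecule, all from two public data sets, all recomputed alike. In the steps of one class the same bonds change and the same ones share an atom; the members have at most 10 non-hydrogen atoms.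

Now to this particular step. The reactant `C[CH:4](O)CC(C)(O)[C:8](=O)[OH:7]` is a single open-chain hydroxy acid with no formal charge anywhere, and it gives two molecules, a ring compound and water. Next to C8 stands a carbon with no hydrogen on it, bearing a methyl group and a second hydroxyl group. The methylene group links that carbon to C4, and the path from C8 to C4 runs through two carbons. In the step, C4-H4 breaks and C8-O7 breaks. O7 takes up H4 as O7-H4 forms, and O7, with the hydrogen it already held, leaves as water, `[OH2:7]`. C4-C8 forms in the same step and closes a ring. At the saddle point C4, H4, O7 and C8 form a ring of four atoms. The ring of the product `CC1(O)C[C:4](C)(O)[C:8]1=O` holds four carbons, and one of them is a ketone carbon. C8 now bears its carbonyl oxygen and two ring carbons, and C4 bears C8 where H4 stood.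

Geometries from B3LYP-D3(BJ)/def2-SVP; on them electronic energies in the gas phase, barriers from the minimum at the reactant end of the path. 88.9 kcal/mol at B3LYP/def2-SVP, 88.1 kcal/mol at B3LYP-D3(BJ)/def2-SVP: this step's barrier moves by -0.8 kcal/mol between the two. For that change the class's median is -0.8 kcal/mol over 37 steps computed alike; eight of ten lie between -1.6 kcal/mol and -0.3 kcal/mol; this step lies inside that span. The barrier at B3LYP-D3(BJ)/def2-SVP of a next step computed alike is estimated by its barrier at B3LYP/def2-SVP with the class's median added, give or take 0.8 kcal/mol: of the steps counted, eight of ten or more bear that out. With nothing added this step's barriers at B3LYP/def2-SVP and at B3LYP-D3(BJ)/def2-SVP lie 0.8 kcal/mol apart; adding the median gives 88.1 kcal/mol and leaves 0.0 kcal/mol: within the allowance. This step belongs to the 37 steps counted.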